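A: The forecaster could see the two drawn structures, `C[C:2](=O)[N:8]1[NH+]=[C-:6]1` and `C[C:2](=O)[C:6]1=[N:8]N1`, and it was told which bonds change. It could see no geometry, no energy and no bond order.

B: What do the drawings say by themselves?

A: The reactant has a ring of three atoms. N8 carries the acetyl group through C2. C6 bears a formal negative charge and the other ring nitrogen a formal positive one. In the product the acetyl carbon sits on C6, and no formal charges are left. C6-C2 forms. C2-N8 breaks.

B: And how did the reasoning go from there?

A: The forecaster reasoned that C6 should act as a carbanion-like centre next to the migrating group. It thought that the carbonyl carbon would be open to attack and that its link to the ring nitrogen would be weak. The forecaster pictured the acetyl group passing over the ring bond in a bridged arrangement.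

B: What about the position of the saddle point?

A: The forecaster judged the reactant to be high in energy and the product to be a neutral ketone, so it expected a strong release of energy. From that it inferred that the transition state should come early. The breaking bond was expected to be only somewhat stretched, while the forming bond was expected to be still long. The barrier was expected to be low but present, since the forecaster thought that some pyramidalisation at the acyl carbon and some loss of amide conjugation would be needed.

B: Then the geometry. Where does the new bond stand at the saddle point?

A: The optimised structure has C6-C2 measuring 1.77 Å at the transition state, and on that distance the forecast of 1.95 Å for C6-C2 was 0.18 Å too long.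

B: And the old bond to nitrogen?

A: It starts with C2-N8 measuring 1.43 Å at the reactant end of the path. The saddle point shows C2-N8 measuring 1.76 Å at the transition state. The forecast of 1.70 Å for C2-N8 was 0.06 Å too short, which counts as a hit.

B: How far have the two bonds come in bond order?

A: A word on definitions: the bond orders are of Wiberg's kind, in the IAO basis and the charges are IAO charges, at B3LYP-D3(BJ)/def2-SVP. In these terms C6-C2 stands at 51% of its change in bond order at the transition state, and C2-N8 stands at 55% of its change in bond order. As for the sequence, along the path C2-N8 and C6-C2 change together.

B: So where on the path does the saddle point lie?

A: The blind forecast that the transition state would be early does not hold: the transition state is central.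

B: Now the energies. What is the convention?

A: Here energies are given in electronic energy at ωB97M-V/def2-TZVP//B3LYP-D3(BJ)/def2-SVP in the gas phase, unless something else is named, and a barrier is counted from the minimum at the reactant end of the path. The step ends with a -18.1 kcal/mol reaction energy in electronic energy between the minima at the two ends of the path at ωB97M-V/def2-TZVP//B3LYP-D3(BJ)/def2-SVP in the gas phase.

B: And how high is the climb?

A: The calculation finds a barrier in electronic energy above the minimum at the reactant end of the path at ωB97M-V/def2-TZVP//B3LYP-D3(BJ)/def2-SVP in the gas phase that comes to 22.1 kcal/mol. For the height, the blind forecast of 13.0 kcal/mol for the barrier in electronic energy above the minimum at the reactant end of the path at ωB97M-V/def2-TZVP//B3LYP-D3(BJ)/def2-SVP in the gas phase was 9.1 kcal/mol too low.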